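Start with what sits on the reacting atoms: in `[F:4][C:3][F:1]` the carbon C3 carries two fluorines, F1 and F4, and nothing else, while in `[CH:9]#[C:2]C(C)(C)c1ccc(OC)cc1` the reacting carbons are C2 and C9, the two ends of the triple bond. With labels on those atoms, the step is drawn as `[F:4][C:3][F:1].COc1ccc(C(C)(C)[C:2]#[CH:9])cc1>>COc1ccc(C(C)(C)[C:2]2=[CH:9][C@:3]2([F:4])[F:1])cc1`. As drawn, from left to right, this step is an addition of a singlet carbene to an alkyne (a cyclopropene forms).

C9 is the open end of the alkyne and bears one hydrogen. C2 is the inner end, bonded to a carbon that holds two methyl groups and an aryl ring. That ring is a benzene ring with a methoxy group para to the point of attachment, and it lies one carbon away from C2, with no direct bond to any reacting atom.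

Two bonds form, and both start from C3: C3-C9 forms at the open end, and C3-C2 forms at the inner end. C9-C2, a triple bond in the alkyne, is drawn as a double bond in the product. The drawn product has a three-membered ring made of C2, C9 and C3. C3 in that ring has four bonds: to F1, F4, C2 and C9.

Every barrier here is an electronic energy at B3LYP-D3(BJ)/def2-SVP; each barrier stands above the separated molecules; nothing was optimised in a solvent model: the gas-phase geometries are kept, and the energy in such a model is computed on them as they are. From the gas phase to a conductor-like polarizable continuum model of toluene this step's barrier goes from 5.8 kcal/mol to 6.5 kcal/mol: the change of medium shifts the barrier by +0.7 kcal/mol. Among the steps counted for the class, 101 in all, this change of medium moves the barrier by +0.7 kcal/mol in the median; +0.5 kcal/mol to +1.0 kcal/mol covers eight of ten steps; this step is one of the counted; it lies within that span. With a further step of the class in view, its barrier in the gas phase plus 0.7 kcal/mol stands for the one in the conductor-like model of toluene, plus or minus 0.3 kcal/mol, the span's greatest distance from the median; such a margin leaves the continuum model's own error aside. For the step at hand, 5.8 kcal/mol plus 0.7 kcal/mol gives 6.5 kcal/mol, the very value computed in the conductor-like model of toluene, to the tenth; the barrier in the gas phase, left as it is, lies 0.7 kcal/mol from the value computed in the conductor-like model of toluene.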